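`COC(=O)c1cn[c:8]([N:9]=[N+:4]=[N-:1])[n:7]c1`

Start with the structures. In all four molecules the azide hangs on C8 through N9, with N4 in the middle of the chain and N1 at its free end. The ring nitrogen N7 sits right next to C8. The ring nitrogen on the other side of C8 has no label and takes no new bond. As a labelled example, the methoxycarbonyl member: `COC(=O)c1cn[c:8]([N:9]=[N+:4]=[N-:1])[n:7]c1`. Its whole step: `COC(=O)c1cn[c:8]([N:9]=[N+:4]=[N-:1])[n:7]c1>>COC(=O)c1cn[c:8]2[n:9][n:4][n:1][n:7]2c1`. The labels carry over unchanged to the other three members.

N7-N1 is the one bond that forms, and nothing breaks as drawn. C8-N9, N9-N4 and N4-N1 also change as they become part of a new aromatic ring, and all are still there in the product. So the chain curls back onto the ring nitrogen, with no atom lost and no second molecule involved. The product has a five-membered ring of one carbon and four nitrogens, fused onto the six-membered pyrimidine ring.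

What varies sits on the carbon across the ring from C8. That carbon is two ring bonds away from N7 and three from C8. Both ring carbons beside it carry only hydrogen. Nothing varies on any reacting atom itself. Four groups go on this carbon: the methoxycarbonyl group in `COC(=O)c1cnc(N=[N+]=[N-])nc1`, the acetyl group in `CC(=O)c1cnc(N=[N+]=[N-])nc1`, the phenoxy group in `[N-]=[N+]=Nc1ncc(Oc2ccccc2)cn1` and the phenyl group in `[N-]=[N+]=Nc1ncc(-c2ccccc2)cn1`.

As drawn, they make two pairs. The methoxycarbonyl and acetyl members both join a carbonyl carbon to the ring. They differ in what else stands on that carbon: an oxygen bearing a methyl group in one, a plain methyl group in the other. The phenoxy and phenyl members both carry a phenyl ring, through an oxygen in the phenoxy member and by a direct carbon-carbon bond in the phenyl member.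

What would one look for from the drawings alone? The forecaster pictured N7 as the end that attacks and N1 as the end that is attacked. The forecaster reasoned that anything draining electron density from the pyrimidine ring would make N7 a poorer donor. It reasoned that the product and the transition state leading to it would be less comfortable too. So groups that withdraw should raise the barrier, and neutral or donating groups should lower it.

The forecaster expected that the methoxycarbonyl and acetyl groups would withdraw strongly and that their pull would reach N7 even from the far carbon. The forecaster judged that these two members would have the highest barriers of the four. The forecaster reasoned that the acetyl barrier would top the methoxycarbonyl barrier because the alkoxy oxygen of the ester should feed electron density back into its carbonyl. The forecaster thought that the phenoxy group would both donate and withdraw. N7 would mostly feel the withdrawing part from this position. The phenoxy barrier was thought to lie above the phenyl barrier. The forecaster thought that the phenyl group would be essentially neutral and would give the lowest barrier of the set.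

Now the barriers. Barriers are counted from the reactant at its lowest located minimum; unless something else is named they are given in electronic energy, in the gas phase, at ωB97M-V/def2-TZVP//B3LYP-D3(BJ)/def2-SVP. The blind forecast that the barriers would rise in the order the phenyl member, the phenoxy member, the methoxycarbonyl member and the acetyl member stays open: the calculation does not settle it: in rising order of the barrier in electronic energy above the reactant at its lowest located minimum at ωB97M-V/def2-TZVP//B3LYP-D3(BJ)/def2-SVP in the gas phase: the acetyl member, 24.0 kcal/mol, and the phenyl member, 24.0 kcal/mol, and the methoxycarbonyl member, 24.1 kcal/mol, and the phenoxy member, 24.3 kcal/mol, about the same. Across the four, the calculation has a range of 0.3 kcal/mol between the lowest and the highest value of the barrier in electronic energy above the reactant at its lowest located minimum at ωB97M-V/def2-TZVP//B3LYP-D3(BJ)/def2-SVP in the gas phase in the series.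

A second set of barriers belongs with these, starting with a barrier for the acetyl member of 24.6 kcal/mol in electronic energy above the reactant at its lowest located minimum at B3LYP-D3(BJ)/def2-SVP in the gas phase and a barrier for the methoxycarbonyl member of 24.8 kcal/mol in electronic energy above the reactant at its lowest located minimum at B3LYP-D3(BJ)/def2-SVP in the gas phase. Its other two entries are a barrier for the phenoxy member of 25.4 kcal/mol in electronic energy above the reactant at its lowest located minimum at B3LYP-D3(BJ)/def2-SVP in the gas phase and a barrier for the phenyl member of 24.8 kcal/mol in electronic energy above the reactant at its lowest located minimum at B3LYP-D3(BJ)/def2-SVP in the gas phase. That set covers a range of 0.8 kcal/mol between the lowest and the highest value of the barrier in electronic energy above the reactant at its lowest located minimum at B3LYP-D3(BJ)/def2-SVP in the gas phase in the series.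

Next, the product against the reactant in each member. In rising order of the reaction energy in electronic energy between the separate, relaxed molecules of the two sides at ωB97M-V/def2-TZVP//B3LYP-D3(BJ)/def2-SVP in the gas phase: the phenoxy member, 0.2 kcal/mol, and the phenyl member, 0.7 kcal/mol, about the same; the methoxycarbonyl member, 1.8 kcal/mol, and the acetyl member, 1.9 kcal/mol, about the same.

Then the transition state itself. How far has N7-N1 come at the saddle point, and does that differ between the pairs? By bond order is meant the Wiberg bond order in the IAO basis, at B3LYP-D3(BJ)/def2-SVP. The transition state is early in all four members. Among the two carbonyl-bearing members, N7-N1 has covered 39% of the way to its product bond order at the transition state of the methoxycarbonyl member, and N7-N1 has covered 39% of the way to its product bond order at the transition state of the acetyl member. For the remaining two, N7-N1 has covered 39% of the way to its product bond order at the transition state of the phenoxy member, and N7-N1 has covered 39% of the way to its product bond order at the transition state of the phenyl member.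

Last check, the distance across the closing ring. The optimised structures of the two carbonyl-bearing members have an N7-N1 distance of 1.94 Å at the transition state of the methoxycarbonyl member and an N7-N1 distance of 1.94 Å at the transition state of the acetyl member. The remaining two optimised structures have an N7-N1 distance of 1.93 Å at the transition state of the phenoxy member and an N7-N1 distance of 1.94 Å at the transition state of the phenyl member.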